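On seeing the two molecules, the forecaster thought of a single ring closure in which both ends of the three-atom unit would add across the alkene in the same step. Let us put the structures up before we go on: partner A is `[O-:6][N+:2]#[C:1]c1ccccc1Cl`, which bears C1, N2 and O6, and partner B is `[CH2:3]=[C:8](C)C`, which bears C3 and C8. As drawn, C1 carries the chlorophenyl ring, O6 is the formally negative end, C8 bears two methyl groups and C3 is the methylene end. The product `C[C:8]1(C)[CH2:3][O:6][N:2]=[C:1]1c1ccccc1Cl` has a ring of five atoms in which C1 is joined to C8 and O6 to C3.

The forecaster reasoned that this way round would be the less natural orientation. It thought that the oxygen end would normally go to the carbon with the two methyl groups, and that the carbon end would normally go to the methylene. The forecaster argued that pushing the aryl-bearing carbon onto the dimethyl carbon should bring the aryl group up against both methyl groups. From that it expected a barrier somewhat above that of an ordinary addition of this type. For the geometry, the forecaster pictured the carbon-carbon contact as the reluctant one and expected it to be the longer of the two new contacts. The oxygen-carbon contact should, in the forecaster's view, be the shorter one, because the methyl groups were thought to push electron density toward the methylene end. With both contacts still long and the three-atom unit not much bent, the forecaster concluded that the saddle point would lie early.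

Now we turn to the calculation, and we start with the geometry. On the carbon-carbon side the optimised saddle point has a C1-C8 distance of 2.23 Å at the transition state. The forecast of 2.35 Å for C1-C8 is 0.12 Å longer than the calculated value and counts as a hit. For scale, the finished ring shows a C1-C8 distance of 1.53 Å at the product end of the path. On the other side of the ring we find an O6-C3 distance of 2.22 Å at the transition state. As to that contact, the forecast of 2.15 Å for O6-C3 is 0.07 Å shorter than the calculated value and counts as a hit. The vibration that carries the system over the top appears as a single imaginary frequency of 433i cm-1.

How far have the bonds come at that point? A word on definitions: bond orders are Wiberg bond orders in the IAO basis and charges are IAO charges, at B3LYP-D3(BJ)/def2-SVP. By that count, C1-C8 stands at 31% of its change in bond order at the transition state, and O6-C3 stands at 29% of its change in bond order. Within partner A the saddle point keeps a bond order of 2.05 for C1-N2, and within partner B a bond order of 1.57 for C8-C3. Concerning the position along the path, the blind forecast that the transition state would be early holds: this is an early transition state.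

What does it cost each molecule to get into that shape? Our convention for energies: unless something else is named, an energy here is an electronic energy at ωB97M-V/def2-TZVP on geometries from B3LYP-D3(BJ)/def2-SVP in the gas phase, and a barrier is counted from the complex of the two partners. Splitting the climb from the separated molecules into its parts, the 22.5 kcal/mol of electronic energy to distort partner A, the 7.7 kcal/mol of electronic energy to distort partner B and the electronic interaction energy of -17.5 kcal/mol between them add up to the barrier of 12.7 kcal/mol in electronic energy above the separated molecules at B3LYP-D3(BJ)/def2-SVP in the gas phase. On the direction in which charge moves, partner B has given up 0.07 e of charge at the transition state. At the far end of the path stands a -39.6 kcal/mol reaction energy in electronic energy between the minima at the two ends of the path at ωB97M-V/def2-TZVP//B3LYP-D3(BJ)/def2-SVP in the gas phase.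

That leaves the height of the climb itself, for which the computed profile has a 22.8 kcal/mol barrier in electronic energy above the complex of the two partners at ωB97M-V/def2-TZVP//B3LYP-D3(BJ)/def2-SVP in the gas phase. The blind forecast of 15.5 kcal/mol for the barrier in electronic energy above the complex of the two partners at ωB97M-V/def2-TZVP//B3LYP-D3(BJ)/def2-SVP in the gas phase lies 7.3 kcal/mol under the calculated value.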